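`COC(=O)[N:5]=[N+:3]=[N-:2].COC(=O)C[C:9]#[CH:4]>>COC(=O)C[c:9]1[n:5](C(=O)OC)[n:3][n:2][cH:4]1`

`COC(=O)[N:5]=[N+:3]=[N-:2].FC(F)[C:9]#[CH:4]>>COC(=O)[n:5]1[n:3][n:2][cH:4][c:9]1C(F)F`

As drawn, from left to right, either reaction is a 1,3-dipolar cycloaddition of an azide to an alkyne.

Same in both: the azide, a chain of three nitrogens running N5, N3, N2, with a methoxycarbonyl group on N5, the formal plus charge on N3 and the formal minus charge on N2. Also the same: the partner is a terminal alkyne, C9 triple-bonded to C4, with a hydrogen on C4. In the (methoxycarbonyl)methyl member and the difluoromethyl member alike, two bonds form, N5-C9 and N2-C4, and no bond breaks as drawn. C9-C4 is the triple bond of the alkyne and, in the product, a ring bond; N3-N2 is a link of the azide chain and then a ring bond as well. The one thing changed is the group on C9: the (methoxycarbonyl)methyl member has a methylene carrying a methyl ester there, the difluoromethyl member one carbon with two fluorines and a hydrogen. That group sits directly on a reacting atom, C9, which gains the new bond to N5. Each product is a triazole, a five-membered ring of three nitrogens and two carbons. In the product, the methoxycarbonyl group stands on N5 and the changed group on the neighbouring C9, while C4 keeps its hydrogen.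

Two barriers that lie 1.0 kcal/mol or less apart count as too close to call; the barriers are given at B3LYP-D3(BJ)/def2-SVP, in the gas phase, all of them; the geometries come from B3LYP-D3(BJ)/def2-SVP for both kinds of energy, the harmonic frequencies from the same level; both members' barriers are counted from the separated molecules; 298.15 K and 1 atm, ideal gas, are the conditions of the free energies; two freely moving molecules have become one body at the saddle point, which trades translation and rotation for vibration, and the free energy counts this trade where the electronic energy does not.

In electronic energy, the (methoxycarbonyl)methyl member has a barrier of 10.2 kcal/mol and the difluoromethyl member one of 12.4 kcal/mol; the gap is 2.2 kcal/mol, and the lower barrier is the (methoxycarbonyl)methyl member's.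

The barriers in free energy are 24.2 kcal/mol for the (methoxycarbonyl)methyl member and 24.7 kcal/mol for the difluoromethyl member: 0.5 kcal/mol apart, and so too close to call.

Between electronic energy and free energy the two barriers move by +14.0 kcal/mol (the (methoxycarbonyl)methyl member) and +12.3 kcal/mol (the difluoromethyl member): the gap (the difluoromethyl member's barrier less the (methoxycarbonyl)methyl member's) goes from +2.2 kcal/mol to +0.5 kcal/mol and so moves by 1.7 kcal/mol.

With 420 pairs of 327 reactions of this class counted, 12.5 kcal/mol is the median size of a barrier's move and 0.5 kcal/mol that of a gap's; eight of ten gaps move by 1.0 kcal/mol or less; among the 226 pairs with a called gap in electronic energy the order is the same in free energy for 165, the other way round for 3 and too close to call for 58; this pair is among those counted.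

Where a further pair of the class comes in, the estimate of the gap in free energy is the gap in electronic energy, to within 1.0 kcal/mol in eight cases of ten; against a gap's 0.5 kcal/mol, a barrier's own median move is 12.5 kcal/mol: twice as much or more; what is counted is what the change of the kind of energy does to a pair's gap, not the error of the harmonic treatment.

This pair's gap moves by 1.7 kcal/mol, beyond the allowance of 1.0 kcal/mol; the pair's order, called in electronic energy, comes too close to call in free energy.

How often such an estimate holds was counted on some computed cases of the class; for further cases it may hold less often.

B3LYP-D3(BJ)/def2-SVP puts the electronic barriers too low: on the same geometries ωB97M-V/def2-TZVP gives 17.6 kcal/mol for the (methoxycarbonyl)methyl member and 19.3 kcal/mol for the difluoromethyl member.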